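`C[C:4](C)=[S+:5][O-:3].COC(=O)[C:8]#[C:7]C(F)(F)F`

The ring of reacting atoms at the saddle point has five members: C4, S5, O3, C8 and C7. All five can be found in the reaction as drawn: `C[C:4](C)=[S+:5][O-:3].COC(=O)[C:8]#[C:7]C(F)(F)F>>COC(=O)[C:8]1=[C:7](C(F)(F)F)[C:4](C)(C)[S:5][O:3]1`.

The step drawn here, read from left to right, is a 1,3-dipolar cycloaddition of a sulfine (a thiocarbonyl oxide) to an alkyne.

Which molecule brings which atoms? The sulfine `C[C:4](C)=[S+:5][O-:3]` brings three of the five, as the chain C4, S5, O3. C4 is double-bonded to S5, and S5 is single-bonded to O3. As drawn, S5 carries a formal positive charge and O3 a formal negative charge. The alkyne `COC(=O)[C:8]#[C:7]C(F)(F)F` brings the other two, C7 and C8, joined by a triple bond.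

Which bonds are new? Two bonds form, and each joins one end of the chain to one carbon of the triple bond. C4-C7 forms between the sulfine carbon and the alkyne carbon C7. O3-C8 forms between the sulfine oxygen and the alkyne carbon C8. These two bonds close the ring of the product, `COC(=O)[C:8]1=[C:7](C(F)(F)F)[C:4](C)(C)[S:5][O:3]1`.

What becomes of the bonds already present? C4-S5 drops to a single bond. C7-C8 drops to a double bond, which stays inside the ring of the product. S5-O3 is drawn as a single bond on both sides of the arrow. The formal charges on S5 and O3 are gone in the product as drawn.

What sits on the reacting atoms? C4 bears two methyl groups on both sides of the arrow. In the product it is bonded to those two methyl carbons, to S5 and to C7, and it carries no hydrogen. S5 and O3 bear no other group: in the product, S5 is bonded to C4 and O3, and O3 is bonded to S5 and C8.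

The alkyne carries a different group on each carbon, and neither carbon bears hydrogen. C7 bears the trifluoromethyl group, and C8 bears the methyl ester group through its carbonyl carbon. In the product, the carbon with the trifluoromethyl group is therefore the one bonded to C4, and the carbon with the ester group is the one bonded to O3.

At B3LYP-D3(BJ)/def2-SVP in the gas phase: electronic energies, counted from the complex of the two partners; a bond's progress is the share made of its change in Wiberg bond order between the path's two ends. The barrier comes to 19.0 kcal/mol, the reaction energy to -51.6 kcal/mol. The saddle point has C4-C7 at 2.24 Å (bond order 0.33) and O3-C8 at 2.11 Å (bond order 0.30).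

On the mean the two forming bonds have come 30% of their way at the saddle point; the 405 steps of its class computed alike show a median of 30%, eight of ten between 28% and 31%: this step lies at that median. Up to a reaction energy of -57.5 kcal/mol, their median, these steps make up the more downhill half, with saddle points at a median of 29%; the other half at 30%: within a point of each other: in this class the two halves do not part; this step is of the less downhill half. Its class beside two others computed alike, in the order of their median reaction energies; each gives that median and the median of how far the bonds have come at the saddle points: this step's class, 405 steps: -57.5 kcal/mol, 30%; a Claisen-type [3,3]-sigmatropic rearrangement of an allyl vinyl or allyl aryl ether, sulfide or amine, 2,117 steps: -16.3 kcal/mol, 44%; an ester pyrolysis (syn elimination of an acid from a carboxylic or carbonic ester), 54 steps: +9.6 kcal/mol, 53%. On a next step of this step's class allow for 2 points to either side of the class's median: eight of ten or more of its steps lie within that. Oxidised sulfur needs a larger basis than def2-SVP. On the same geometries the more reliable ωB97M-V/def2-TZVP gives this step a barrier of 25.3 kcal/mol and a reaction energy of -44.9 kcal/mol. At ωB97M-V/def2-TZVP the median reaction energy for this step's class would be about -50 kcal/mol in place of -57.5 kcal/mol.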